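`C[C@@:6]1([CH:3]=O)[CH:5]=[CH:4][CH:8]=[C:7]1c1ccccc1`

Notes on this step, starting from the drawing. The ring is a five-membered carbon ring. Its one saturated carbon, C6, carries a methyl group and the formyl carbon C3. Next to it sits C7, a double-bond carbon that bears the phenyl group. C7 is double-bonded to C8, and C5 is double-bonded to C4. The step as drawn: `C[C@@:6]1([CH:3]=O)[CH:5]=[CH:4][CH:8]=[C:7]1c1ccccc1>>C[C:6]1=[CH:5][CH:4]=[CH:8][C@:7]1(c1ccccc1)[CH:3]=O`.

So C3-C7 forms and C3-C6 breaks. C6-C5 rises to a double bond, and so does C8-C4. C7-C8 drops to a single bond, and so does C4-C5. The step drawn here, read from left to right, is a [1,5]-sigmatropic shift of an acyl group around a cyclopentadiene ring.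

The forecaster reasoned that a formyl group should be a very good migrating group. It thought the carbonyl group could interact with the ring carbons as C3 passes over the ring edge. The forecaster argued that the phenyl group on C7 should help delocalize charge in the transition state. It expected a low barrier.

For the overall energy, the forecaster judged that the phenyl group would lose its conjugation with the diene on reaching saturated C7. It thought the phenyl group would also suffer from sitting next to the formyl group. It expected only a methyl group to gain conjugation in return. The forecaster concluded that the step should be mildly uphill.

Now to the energies. The setting, unless another is named: electronic energy, ωB97M-V/def2-TZVP//B3LYP-D3(BJ)/def2-SVP, the gas phase, with a barrier measured from the reactant at its lowest located minimum. The calculation gives a barrier of 17.2 kcal/mol in electronic energy above the reactant at its lowest located minimum at ωB97M-V/def2-TZVP//B3LYP-D3(BJ)/def2-SVP in the gas phase. The blind forecast of 15.0 kcal/mol for the barrier in electronic energy above the reactant at its lowest located minimum at ωB97M-V/def2-TZVP//B3LYP-D3(BJ)/def2-SVP in the gas phase turned out 2.2 kcal/mol too low.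

Next, the same saddle point in other kinds of energy. Zero-point energy is the vibrational energy that a molecule keeps even in its lowest vibrational state. Counting it, the step has a barrier of 16.3 kcal/mol in electronic energy with zero-point energy above the reactant at its lowest located minimum at ωB97M-V/def2-TZVP//B3LYP-D3(BJ)/def2-SVP in the gas phase. At B3LYP-D3(BJ)/def2-SVP in the gas phase, electronic energy with zero-point energy in place of electronic energy moves the barrier, counted from the reactant at its lowest located minimum, by 0.9 kcal/mol: the two values count as about the same.

Enthalpy comes next, with a barrier of 15.9 kcal/mol in enthalpy above the reactant at its lowest located minimum at ωB97M-V/def2-TZVP//B3LYP-D3(BJ)/def2-SVP in the gas phase. At B3LYP-D3(BJ)/def2-SVP in the gas phase, enthalpy in place of electronic energy lowers the barrier, counted from the reactant at its lowest located minimum, by 1.3 kcal/mol.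

Free energy enters with a barrier of 17.0 kcal/mol in free energy (harmonic, 1 atm) above the reactant at its lowest located minimum at ωB97M-V/def2-TZVP//B3LYP-D3(BJ)/def2-SVP in the gas phase. The low-mode treatment then brings a barrier of 16.8 kcal/mol in free energy (low modes after Grimme, 1 atm) above the reactant at its lowest located minimum at ωB97M-V/def2-TZVP//B3LYP-D3(BJ)/def2-SVP in the gas phase. The standard state comes in with a barrier of 17.0 kcal/mol in free energy (harmonic, 1 M) above the reactant at its lowest located minimum at ωB97M-V/def2-TZVP//B3LYP-D3(BJ)/def2-SVP in the gas phase. With both treatments in place, the step has a barrier of 16.8 kcal/mol in free energy (low modes after Grimme, 1 M) above the reactant at its lowest located minimum at ωB97M-V/def2-TZVP//B3LYP-D3(BJ)/def2-SVP in the gas phase.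

Now where the step leads. The path ends on a reaction energy that comes to 3.9 kcal/mol in electronic energy between the minima at the two ends of the path at ωB97M-V/def2-TZVP//B3LYP-D3(BJ)/def2-SVP in the gas phase. The step also has a reaction energy that comes to 3.9 kcal/mol in electronic energy between the reactant and the product, each at its lowest located minimum at ωB97M-V/def2-TZVP//B3LYP-D3(BJ)/def2-SVP in the gas phase. The calculation also reports a reaction energy that comes to 5.0 kcal/mol in electronic energy between the minima at the two ends of the path at B3LYP-D3(BJ)/def2-SVP in the gas phase. The blind forecast of 3.0 kcal/mol for the reaction energy in electronic energy between the reactant and the product, each at its lowest located minimum at ωB97M-V/def2-TZVP//B3LYP-D3(BJ)/def2-SVP in the gas phase turned out 0.9 kcal/mol too low, which counts as a hit.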